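At the reactant end of the path two separate molecules lie side by side. One is the silyl azide `C[Si](C)(C)[N:6]=[N+:2]=[N-:7]`, in which N6 carries the trimethylsilyl group, N2 is the middle nitrogen with the formal positive charge, and N7 is the terminal nitrogen with the formal negative charge. The other is the nitroalkene `C/[CH:4]=[CH:1]/[N+](=O)[O-]`, in which C1 bears the nitro group and C4 bears the methyl group, the two carbons being joined by a double bond.

What has to happen to reach the product `C[Si](C)(C)[N:6]1[N:2]=[N:7][C@@H:1]([N+](=O)[O-])[C@@H:4]1C`? N6-C4 forms and N7-C1 forms. These are the two new bonds. C4-C1 and N6-N2 each drop to a single bond. The three nitrogens and the two carbons end up in one ring, so the product is a heterocycle of five members in which the silyl group stays on N6, the methyl group on C4 and the nitro group on C1. At the saddle point the reacting atoms form a ring of five atoms.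

That leaves several things open. How many stages does the path have? Where on it does the transition state lie? How high is the climb? And how far has each of the two new bonds come at a given place on the way?

Two conventions are needed to read what comes next. For the bonds, by bond order is meant the Wiberg bond order in the IAO basis, by charge the IAO charge. For the energies, energies are given in electronic energy at B3LYP-D3(BJ)/def2-SVP in the gas phase, unless something else is named, and a barrier is counted from the complex of the two partners.

The number of stages is settled at once: the path has a single stage.

Now walk into the stretch where the bonds change, and look at the two gaps between the azide ends and the alkene carbons, with the energy that goes with them. The computed path shows that at 27% of the stretch of the path in which the bonds change the electronic energy at B3LYP-D3(BJ)/def2-SVP in the gas phase is 18.0 kcal/mol above the complex of the two partners, with N6-C4 at 2.18 Å (bond order 0.22), N7-C1 at 2.38 Å (0.14).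

Where does the top come? In the calculation the transition state comes at 47% of the stretch of the path in which the bonds change. As for its character, judged by how far the bond changes have come, the transition state is central.

How high is that top? The optimised saddle point stands for a 22.1 kcal/mol barrier in electronic energy above the complex of the two partners at B3LYP-D3(BJ)/def2-SVP in the gas phase. A single-point energy on the same geometry yields a 24.4 kcal/mol barrier in electronic energy above the complex of the two partners at ωB97M-V/def2-TZVP//B3LYP-D3(BJ)/def2-SVP in the gas phase.

What of the progress of each new bond, taken by itself? For the bond at the silyl-bearing nitrogen, N6-C4 reaches half of its change at 49% of the stretch of the path in which the bonds change. For the bond at the nitro-bearing carbon, N7-C1 reaches half of its change at 59% of that stretch.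

What remains is the product end of the stretch. The things to look at there are again the two carbon-nitrogen distances, their bond orders, and where the energy stands against the starting complex. With the ring closed, at 100% of the stretch of the path in which the bonds change the electronic energy at B3LYP-D3(BJ)/def2-SVP in the gas phase is 6.0 kcal/mol below the complex of the two partners, with N6-C4 at 1.52 Å (bond order 0.93), N7-C1 at 1.59 Å (0.92).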